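The first thought on seeing the structures is simply which atoms must meet: `Fc1c(F)c(F)c([N:1]=[N+:6]=[N-:9])c(F)c1F.C=CC(=O)[CH:4]=[CH2:3]>>C=CC(=O)[C@H:4]1[N:1](c2c(F)c(F)c(F)c(F)c2F)[N:6]=[N:9][CH2:3]1`. As drawn, from left to right, this step is a 1,3-dipolar cycloaddition of an azide to an alkene. Partner A is `[N-:9]=[N+:6]=[N:1]c1c(F)c(F)c(F)c(F)c1F`, which bears N1, N6 and N9, and partner B is `C=CC(=O)[CH:4]=[CH2:3]`, which bears C3 and C4. Two bonds form, N1-C4 and N9-C3. In the drawn product N1 carries the pentafluorophenyl group and C4 carries the carbonyl group, whose other vinyl group stays untouched. N1, N6, N9, C3 and C4 make up a ring of five atoms in that product. N1-N6 drops to a single bond, and C4-C3 drops to a single bond as well.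

The forecaster reasoned that the pentafluorophenyl group would pull electron density from the azide unit of partner A. It reasoned that partner B would be electron-poor as well, so that orbital matching should be only moderate. The forecaster assumed that the cost of joining two partners would add to the intrinsic electronic barrier, and it concluded with a single figure for the climb above the complex. Next the forecaster thought that the carbonyl group would lower the empty orbital of the alkene, which should favour the filled azide orbital; it mistakenly took that filled orbital to be centred on N9, though in an azide the larger coefficient is on the substituted nitrogen, here N1. The forecaster expected the bond between terminal nitrogen N9 and terminal carbon C3 to be shorter and more developed. It reasoned that N1-C4 would be longer, with C4 next to the carbonyl group and N1 carrying the fluorinated ring. Both distances should stay beyond final bond lengths. The forecaster judged the transition state to be central.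

The calculation can now speak to these items one at a time, beginning with the orbitals of the two molecules. Of the two orbital pairings, the gap from the HOMO of partner B to the LUMO of partner A at B3LYP-D3(BJ)/def2-SVP, 5.3 eV, is larger than the gap from the HOMO of partner A to the LUMO of partner B at B3LYP-D3(BJ)/def2-SVP, 4.6 eV.

How high does the climb go? Unless the sentence names something else, read every energy as free energy (harmonic, 1 M) at ωB97M-V/def2-TZVP on geometries from B3LYP-D3(BJ)/def2-SVP in the gas phase and every barrier as measured from the complex of the two partners. For this addition the calculation arrives at a barrier that comes to 24.2 kcal/mol above the complex of the two partners, in free energy (harmonic, 1 M) at ωB97M-V/def2-TZVP//B3LYP-D3(BJ)/def2-SVP in the gas phase. The blind forecast of 24.5 kcal/mol for the barrier in free energy (harmonic, 1 M) above the complex of the two partners at ωB97M-V/def2-TZVP//B3LYP-D3(BJ)/def2-SVP in the gas phase proved 0.3 kcal/mol too high, which counts as a hit. Over the whole step the path comes to a -14.8 kcal/mol reaction energy between the minima at the two ends of the path, in free energy (harmonic, 1 M) at ωB97M-V/def2-TZVP//B3LYP-D3(BJ)/def2-SVP in the gas phase.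

The geometry of the saddle point is the next question, taken one new bond at a time. The optimised structure has N1-C4 at 2.22 Å at the transition state. The forecast of 2.30 Å for N1-C4 proved 0.08 Å too long, which counts as a hit. The second new bond stands at N9-C3 at 1.98 Å. The forecast of 2.12 Å for N9-C3 proved 0.14 Å too long, which counts as a hit. For comparison with these distances, the finished ring has N1-C4 at 1.48 Å at the product end of the path and N9-C3 at 1.48 Å.

Distances are one measure of the saddle point, and the electronic structure gives another. Bond orders are Wiberg bond orders in the IAO basis and charges are IAO charges, at B3LYP-D3(BJ)/def2-SVP. The new bonds carry a bond order of 0.28 for N1-C4 at the transition state and a bond order of 0.46 for N9-C3. Within the azide chain the computed structure has a bond order of 1.36 for N1-N6 and a bond order of 2.08 for N9-N6. The alkene unit that reacts shows a bond order of 1.45 for C4-C3. Between the two molecules, partner B has given up 0.04 e of charge at the transition state, and partner A has taken up 0.04 e of charge at the transition state.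

What remains is the look of the transition state as a whole. In the calculation, along the path the bonds change in one stage. N1-C4 has made 29% of its change in bond order at the transition state, and N9-C3 has made 46% of its change in bond order. On average the two forming bonds stand at 38% of their change in bond order. The blind forecast that the transition state would be central does not hold: the saddle point is early.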